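I start from the drawing: `CC[C:3]#[N+:4][CH2-:9].C[C:1]#[C:7]C1CCC1>>CC[C:3]1=[N:4][CH2:9][C:7](C2CCC2)=[C:1]1C`. C3 carries an ethyl group. C3 is triply bonded to N4, and N4 bears the positive formal charge. N4 holds C9, a methylene end with the negative formal charge. On the other partner, C1 carries a methyl group and C7 carries a cyclobutyl group, and a triple bond joins these two carbons. Now I commit to the connections. C3-C1 is a new bond. C9-C7 is a new bond too, and it closes the ring. The product is a five-membered ring with one nitrogen in it, and that ring holds a carbon-nitrogen double bond and a carbon-carbon double bond. The ethyl, methyl and cyclobutyl groups all stay in place on the ring.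

As drawn, from left to right, this step is a 1,3-dipolar cycloaddition of a nitrile ylide to an alkyne.

Now the geometries. The saddle point and the minima on both sides were optimised at B3LYP-D3(BJ)/def2-SVP. Every other level I take up is a single point on those geometries. How high is the barrier? What does the reaction energy come to? How far does each number differ from level to level?

Energies are given in electronic energy at B3LYP-D3(BJ)/def2-SVP in the gas phase and a barrier is counted from the separated molecules, unless something else is named. The calculation finds a barrier of 7.9 kcal/mol at B3LYP-D3(BJ)/def2-SVP in the gas phase, in electronic energy, above the separated molecules. For the step as a whole I write down a reaction energy of -89.9 kcal/mol at B3LYP-D3(BJ)/def2-SVP in the gas phase, in electronic energy, between the separate, relaxed molecules of the two sides.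

Next I change the basis set alone. The saddle point now stands at a barrier of 9.6 kcal/mol at B3LYP-D3(BJ)/def2-TZVP//B3LYP-D3(BJ)/def2-SVP in the gas phase, in electronic energy, above the separated molecules. Beside it I note a reaction energy of -84.2 kcal/mol at B3LYP-D3(BJ)/def2-TZVP//B3LYP-D3(BJ)/def2-SVP in the gas phase, in electronic energy, between the separate, relaxed molecules of the two sides. Set against B3LYP-D3(BJ)/def2-SVP, B3LYP-D3(BJ)/def2-TZVP//B3LYP-D3(BJ)/def2-SVP raises the barrier, counted from the separated molecules, by 1.7 kcal/mol; both barriers are in electronic energy in the gas phase.

Then I change the functional and keep that basis set. For the same saddle point I now have a barrier of 11.9 kcal/mol at ωB97X-D/def2-TZVP//B3LYP-D3(BJ)/def2-SVP in the gas phase, in electronic energy, above the separated molecules. The two sides of the step are separated by a reaction energy of -93.3 kcal/mol at ωB97X-D/def2-TZVP//B3LYP-D3(BJ)/def2-SVP in the gas phase, in electronic energy, between the separate, relaxed molecules of the two sides. Set against B3LYP-D3(BJ)/def2-SVP, ωB97X-D/def2-TZVP//B3LYP-D3(BJ)/def2-SVP raises the barrier, counted from the separated molecules, by 4.0 kcal/mol; both barriers are in electronic energy in the gas phase.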